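The question is which bonds change in the step `O=[C:5]=[CH:1]F.CCC(C)=[C:9]=[O:8]>>CC/C(C)=[C:9]1\[C@@H:1](F)[C:5](=O)[O:8]1` and how high its barrier is.

Two bonds have to form, C1-C9 and C5-O8, and two double bonds have to give way: C1-C5 drops to a single bond, and C9-O8 drops to a single bond. No pair of atoms comes apart in this step, and every atom of the two reactants stands in the product.

Both reactants are ketenes. In `O=[C:5]=[CH:1]F`, C1 carries a fluorine and a hydrogen and is doubly bonded to C5, and C5 is doubly bonded to an unlabelled oxygen. In `CCC(C)=[C:9]=[O:8]`, C9 is doubly bonded to O8 on one side and, on the other, to an unlabelled carbon that carries a methyl group and an ethyl group. Each ketene gives up a different one of its two double bonds: the fluorinated ketene its carbon-carbon double bond C1-C5, the other ketene its carbon-oxygen double bond C9-O8.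

Going round the product `CC/C(C)=[C:9]1\[C@@H:1](F)[C:5](=O)[O:8]1`, C1 is bonded to C9, C9 to O8, O8 to C5 and C5 back to C1, so this product is a four-membered lactone. C5 and C9 each start with two double bonds and end with one double bond and two single bonds. C5 keeps its double bond to the unlabelled oxygen, and C9 keeps its double bond to the carbon with the methyl and ethyl groups, which now stands outside the ring. C1 starts with one double bond and ends with four single bonds, to hydrogen, fluorine, C5 and C9. These four groups differ, so C1 is a stereocentre, drawn as a single configuration. O8 starts as a terminal oxygen and ends as the ring oxygen between C5 and C9.

All of this happens in one step, through one saddle point. What remains is the barrier of that step.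

Each number in a solvent rests on single points at the gas-phase geometries, in electronic energy at B3LYP-D3(BJ)/def2-SVP, and is set against the gas phase; the barrier is counted from the complex of the two partners; up to 0.5 kcal/mol counts as about the same. For this step the calculation gives a barrier of 16.6 kcal/mol in the gas phase. In acetonitrile the conductor-like model lowers the barrier by 0.4 kcal/mol and SMD lowers it by 0.7 kcal/mol: the first counts as about the same as in the gas phase. In toluene the conductor-like model lowers the barrier by 0.2 kcal/mol and SMD lowers it by 0.4 kcal/mol: both count as about the same as in the gas phase. Between the two solvents in the conductor-like model the barrier differs by 0.2 kcal/mol, which counts as about the same. Charges are IAO charges. The labelled atoms are, as drawn, C1, C5, O8 and C9: C1-C9 and C5-O8 form between them, and C1-C5 and C9-O8 each drop to a single bond. At the transition state the labelled atoms bear about as much charge, signs aside, as at the reactant end of the path. Take 100 steps computed alike whose labelled atoms bear about as much charge, signs aside, at the transition state: acetonitrile in the conductor-like model lowers the barrier in 48 of them, leaves it about the same in 35 and raises it in 17; this step is among the 35 with about the same barrier; in SMD acetonitrile lowers this step's barrier.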